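Read the reactant `[H]/N=C\[C:1](=O)[CH2:3][C:2](=O)[CH2:4]C` from left to right. C1 is a carbonyl carbon that carries an imine carbon on one side and the methylene C3 on the other. C3 sits between two carbonyl carbons, C1 and C2. C2 in turn carries C4, the methylene of an ethyl group. The products are `O=[C:2]=[CH2:3]`, a ketene, and `[H]/N=C\[C:1](=O)[CH2:4]C`, in which the ethyl group sits directly on C1.

Setting the two drawings side by side gives the bookkeeping. C4-C1 forms. C3-C1 breaks, and C4-C2 breaks. C3-C2 rises to a double bond in the ketene. The four reacting carbons, C1, C3, C2 and C4, make a ring of four atoms at the transition state, and no hydrogen changes place.

What would one say from the drawings alone? The forecaster reasoned that a four-membered ring in which an ordinary alkyl carbon is handed from one carbonyl carbon to another should cost a great deal. It thought that the imine next to C1 would help that carbon accept C4, but it judged this help to be small against the intrinsic cost. On geometry, the forecaster expected C3-C1 to be well stretched at the saddle point, since it pictured the growing ketene drawing electron density toward C2. The forecaster expected C4 to be still distant from C1, since it assumed that an alkyl carbon commits to a new partner only once its old bond is largely gone. The forecaster concluded that the breaking C3-C1 would be further along than the forming C4-C1.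

Now the saddle point itself. The calculation gives C4-C1 at 1.95 Å and C3-C1 at 1.62 Å and C4-C2 at 2.38 Å at the transition state. On the forming bond: the forecast of 2.25 Å for C4-C1 was 0.30 Å too long. On the breaking bond at the bridging methylene: the forecast of 2.15 Å for C3-C1 was 0.53 Å too long.

Lengths of forming and breaking bonds are awkward to set against each other, and bond orders help here. A word on definitions: charges are IAO charges and bond orders are Wiberg bond orders in the IAO basis, at B3LYP-D3(BJ)/def2-SVP on the data set's geometries. The calculation finds a C4-C1 bond order of 0.52 at the transition state and a C3-C1 bond order of 0.78. On how far each has come: C4-C1 has made 53% of its change in bond order, and C3-C1 has made 20% of its change in bond order. On these two bonds: the blind forecast that C3-C1 would be further along than C4-C1 at the transition state does not hold: C4-C1 is further along than C3-C1 at the transition state.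

What of the ethyl group's old bond? The calculation finds a C4-C2 bond order of 0.19 at the transition state, and C4-C2 has made 81% of its change in bond order. For the two breaking bonds, at the transition state, C4-C2 is further along than C3-C1. The bond that becomes the ketene double bond shows a C3-C2 bond order of 1.17 at the transition state. Where does the charge sit in this four-membered ring? The calculation puts -0.38 e on C4 and 0.51 e on C2. For the unevenness among the bonds the calculation gives a synchronicity of 0.70 at the transition state. As to where the picture stands between the two sides, on average the three forming and breaking bonds stand at 51% of their change in bond order at the transition state, and the saddle point is central.

That leaves the energies. The convention is this: unless something else is named, an energy here is an electronic energy at B3LYP-D3/TZVP in the gas phase, and a barrier is counted from the reactant as the data set optimised it on its own. The RGD1 data set reports no path followed from this saddle point at a DFT level; it assigned the saddle point to this reaction with a trained classifier; the energies, at B3LYP-D3/TZVP, are the set's own, and the bond orders and charges are ours, at B3LYP-D3(BJ)/def2-SVP on the set's geometries. How high is the climb? The calculation gives a barrier in electronic energy at B3LYP-D3/TZVP in the gas phase (above the reactant as the data set optimised it on its own) that comes to 84.5 kcal/mol. On the barrier height: the blind forecast of 72.0 kcal/mol for the barrier in electronic energy at B3LYP-D3/TZVP in the gas phase (above the reactant as the data set optimised it on its own) was 12.5 kcal/mol too low. For the two sides the calculation gives a reaction energy in electronic energy at B3LYP-D3/TZVP in the gas phase (between the molecules of the two sides, each as the data set optimised it on its own) that comes to 22.6 kcal/mol. For the way back, ketene and the ethyl ketone recombining, it gives a reverse barrier in electronic energy at B3LYP-D3/TZVP in the gas phase (above the separate products, each as the data set optimised it on its own) that comes to 61.9 kcal/mol.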